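`[Rh+2:2]<-1<-2<-3<-4(<-[n:5]5c6c(C(=O)C(OC)=CC6=O)ccc5-c5oc6ccccc6[cH:3]5)([O:1]C(=[O:6])C)<-[c]5(C)[c-]4(C)[c]1(C)[c]2(C)[c]53C`

On both sides of this step N5 of the pyridine ring stays on Rh2, the quinone ring fused to that pyridine keeps its two carbonyl groups and its methoxy group, and the benzofuran stays attached at the pyridine carbon beside N5. Here is the step, on a rhodium complex of a benzofuranyl quinolinedione: `[Rh+2:2]<-1<-2<-3<-4(<-[n:5]5c6c(C(=O)C(OC)=CC6=O)ccc5-c5oc6ccccc6[cH:3]5)([O:1]C(=[O:6])C)<-[c]5(C)[c-]4(C)[c]1(C)[c]2(C)[c]53C>>[Rh+2:2]<-1<-2<-3<-45(<-[O:1]=C([OH:6])C)(<-[n:5]6c7C(C=C(C(c7ccc6-c6[c:3]5c5ccccc5o6)=O)OC)=O)<-[c]5(C)[c]1(C)[c]4(C)[c]3(C)[c-]25C`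

What happens here is a carbon-hydrogen cleavage at rhodium in which a bound carboxylate takes the hydrogen. The ligands on Rh2 at the start include pentamethylcyclopentadienyl and acetate. Energies and structures were taken from a neural network potential, OrbMol v2. The acetate holds Rh2 through O1, with O6 as its free carbonyl oxygen, and H3 sits on C3 of the furan ring, the carbon beside the one that carries the pyridine. As drawn, Rh2-C3 and H3-O6 form, and C3-H3 breaks. At the end the acetate has become acetic acid, still on Rh2 through O1, and a new ring runs through Rh2, N5 and C3. The system is a singly charged cation, taken without a counterion.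

The drawing leaves some things open. Does C3 already lie near the metal before anything happens? Where is H3 at the top, nearer carbon or nearer oxygen, and does it travel on a straight path? Does the pyridine nitrogen loosen its hold? What does the climb cost, and does the step pay it back?

Take the shape first, beginning with the carbon that must meet the metal. At the start C3 is within reach of Rh2, a contact that is not drawn. At the top Rh2-C3 is 2.23 Å; it is 2.51 Å at the outset and 2.03 Å at the finish. Then follow the hydrogen on its way across. C3-H3 is 1.08 Å at the outset and 1.32 Å at the top. At the top H3-O6 is 1.28 Å, at the finish 0.98 Å. The angle C3-H3-O6 measures 175° at the top. The other contacts at the metal come last. Rh2-N5 goes from 2.18 Å at the outset to 2.23 Å at the top and to 2.22 Å at the finish. Rh2-O1 is 2.06 Å at the outset, 2.10 Å at the top and 2.17 Å at the finish. The angle O1-Rh2-C3 measures 94° at the top. For the new ring, the angle N5-Rh2-C3 is 77° at the top and 78° at the finish.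

Now the energy side of this note. OrbMol v2 approximates ωB97M-V/def2-TZVPD, and a small network taught at that level on like steps corrected the electronic energies. Electronic energies hold no zero-point energy, and a hydrogen moves in this step. Gas-phase electronic energy is meant, measured from the starting minimum. The path runs through a saddle point 11.4 kcal/mol above the start. The barrier comes from one starting conformer. The end lies 4.4 kcal/mol below the start. Opening the carboxylate chelate comes before this step and is not in the barrier. The remaining steps of the cycle were not calculated.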